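I look at `CC1(C)CC(=O)[N-:7][N+:1]1=[CH2:5].C1C[C:4](=[O:8])C1>>CC1(C)CC(=O)[N:7]2[N:1]1[CH2:5][C:4]1(CCC1)[O:8]2` and name the bonds I have to make: C5-C4 and N7-O8. The drawing shows no bond breaking outright. C5-N1 drops to a single bond. C4-O8 drops to a single bond.

Now I read the partners. One is a five-membered ring that holds a carbonyl group and a carbon with two methyl groups. The other is a four-membered ring ketone. N1 bears the formal plus charge and N7 the formal minus charge. C5 is a methylene end on N1. C4 is the carbonyl carbon and O8 its oxygen. The ring that closes runs through N1, C5, C4, O8 and N7. C4 ends as the atom shared by the old ring and the new one.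

I can name the step now. The step drawn here, read from left to right, is a 1,3-dipolar cycloaddition of an azomethine imine to a carbonyl group. This way round is one of two ways in which these two partners could add; calculation alone does not settle which way such partners take in an experiment.

Three questions stay open for me. How high is the saddle point? How far does that number move when I keep the structures and change the method? Where does the step end?

I fix the convention before I touch a number. The level is ωB97M-V/def2-TZVP//B3LYP-D3(BJ)/def2-SVP in the gas phase, the energies are given in electronic energy and a barrier is counted from the separated molecules, unless something else is named. The saddle point carries a barrier of 25.6 kcal/mol in electronic energy above the separated molecules at ωB97M-V/def2-TZVP//B3LYP-D3(BJ)/def2-SVP in the gas phase.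

That is one number for one saddle point, and I want the others beside it. One set of structures, the saddle point and the minima on both sides as optimised at B3LYP-D3(BJ)/def2-SVP, gives a barrier in electronic energy above the separated molecules in the gas phase of 20.6 kcal/mol at B3LYP-D3(BJ)/def2-SVP, 19.5 kcal/mol at B3LYP-D3(BJ)/6-31G(d), 28.6 kcal/mol at M06-2X/def2-TZVP and 25.6 kcal/mol at ωB97M-V/def2-TZVP.

I take the shifts one at a time, each against the level that made the geometries. In electronic energy in the gas phase, the change from B3LYP-D3(BJ)/def2-SVP to B3LYP-D3(BJ)/6-31G(d)//B3LYP-D3(BJ)/def2-SVP lowers the barrier, counted from the separated molecules, by 1.1 kcal/mol. In electronic energy in the gas phase, the change from B3LYP-D3(BJ)/def2-SVP to M06-2X/def2-TZVP//B3LYP-D3(BJ)/def2-SVP raises the barrier, counted from the separated molecules, by 8.0 kcal/mol.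

That leaves the end of the path, and I go there now. The calculation reports a 30.6 kcal/mol reaction energy in electronic energy between the minima at the two ends of the path at B3LYP-D3(BJ)/def2-SVP in the gas phase. I note a 23.1 kcal/mol reaction energy in electronic energy between the minima at the two ends of the path at ωB97M-V/def2-TZVP//B3LYP-D3(BJ)/def2-SVP in the gas phase.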